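Let us put `C[NH:7][C:9](=O)C[CH:1](N)[CH:5]=O` on the board and look at what sits around the reacting atoms. C1 carries an amino group, a hydrogen, the formyl carbon C5 and the methylene carbon. That methylene is also bonded to C9, the carbonyl carbon of the amide. N7 is the amide nitrogen, with a methyl group and a hydrogen on it. On the product side we draw `N[CH:1]1C[C:9]1=O` and `C[NH:7][CH:5]=O`. Two bonds form and two break. C1-C9 forms, which gives a three-membered ring in the ketone product. N7-C5 forms as well. C1-C5 breaks and N7-C9 breaks. So the nitrogen changes its carbonyl partner, and the formyl group leaves with it.

What would one say from the drawings alone? The forecaster reasoned that the cyclopropanone product would be costly in energy. It thought that a cramped exchange among four centres, with nothing to ease the charge shifts, would push the barrier very high. The forecaster pictured the N7 lone pair attacking C5, and it reasoned that this would weaken the amide and let N7-C9 stretch until largely broken. C1-C9 was expected to be considerably shortened but only partly formed, so the forecaster concluded that the N7-C9 cleavage would be further along than the C1-C9 closure at the saddle point.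

The RGD1 data set gives the saddle point and the energies: electronic energies at B3LYP-D3/TZVP in the gas phase, each side as the set optimised it, each molecule on its own. Ours, on the set's geometries, are the bond orders (Wiberg, IAO basis) and the IAO charges, at B3LYP-D3(BJ)/def2-SVP. The set assigned the saddle point to this reaction with a trained classifier, and it reports no path followed from it at a DFT level.

At the saddle point the reacting atoms form a ring of four atoms, and the optimised structure has lengths of 1.82 Å for C1-C9 and 1.52 Å for N7-C5 and 2.56 Å for C1-C5 and 1.59 Å for N7-C9 at the transition state. For the ring-closing contact, the forecast of 1.90 Å for C1-C9 is 0.08 Å longer than the calculated value and counts as a hit. The forecast of 2.20 Å for N7-C9 is 0.61 Å longer than the calculated value.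

How far has each bond come? In terms of bond order we find C1-C5 with a bond order of 0.16 and N7-C9 with a bond order of 0.72. On the two breaking bonds: at the transition state, C1-C5 is further along than N7-C9. Around the nitrogen, N7-C5 is further along than N7-C9 at the transition state. The shares for the remaining pair are these: C1-C9 has made 54% of its change in bond order at the transition state, and N7-C9 has made 42% of its change in bond order. Between those two, the blind forecast that N7-C9 would be further along than C1-C9 at the transition state has the numbers leaning against it: they put C1-C9 ahead, though not by enough on every measure for a firm call. As for the whole picture, the saddle point is late.

Now the energies. How high is the climb? The calculation finds a barrier above the reactant that comes to 78.3 kcal/mol. Against that number, the blind forecast of 92.0 kcal/mol for the barrier lies 13.7 kcal/mol over the calculated value. Comparing the two sides, we have a reaction energy of 50.5 kcal/mol. For the way back there remains a reverse barrier above the separate products that comes to 27.7 kcal/mol.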